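What bonds does the step `C[C:6](=[CH2:9])[N-:1][N+:4]#[C:2]C(F)F>>C[C:6]1=[N:1][N:4]=[C:2](C(F)F)[CH2:9]1` make and break, and how does it stand within its class? As drawn, from left to right, this step is a 1,5-electrocyclisation of an N-vinyl nitrile imine. The bond to be made is C2-C9, and no pair of bonded atoms comes apart. C2-N4 is triple on the reactant side and double on the product side, C6-C9 drops to a single bond, and N1-C6 rises to a double bond. The reactant `[CH2:9]=[C:6](C)[N-:1][N+:4]#[C:2]C(F)F` is an open chain carrying formal charges, plus on N4 and minus on N1, with N1 attached to the vinyl carbon C6. The product `C[C:6]1=[N:1][N:4]=[C:2](C(F)F)[CH2:9]1` is a neutral five-membered ring of C2, N4, N1, C6 and C9, with its two nitrogens adjacent. C2 bears a difluoromethyl group, C6 a methyl group, and C9 two hydrogens. The comparison is of electronic energies in the gas phase; both levels are run on one set of geometries, from B3LYP-D3(BJ)/def2-SVP; each reaction energy is taken between the reactant and the product, each at its lowest located minimum. From B3LYP-D3(BJ)/def2-SVP to ωB97M-V/def2-TZVP this step's reaction energy goes from -43.5 kcal/mol to -55.6 kcal/mol: the reaction energy shifts by -12.1 kcal/mol. Within the class, over 133 counted steps, the shift has its median at -11.2 kcal/mol; -12.4 kcal/mol to -10.3 kcal/mol holds eight of ten; among those counted, this step lies inside that span. As to a further step of the class, take 11.2 kcal/mol off its reaction energy at B3LYP-D3(BJ)/def2-SVP to estimate the one at ωB97M-V/def2-TZVP, with a margin of 1.2 kcal/mol (how far that span reaches from its median); such a margin covers the move from one level to the other and says nothing of the error left at the second. For this step the rule yields -43.5 kcal/mol less 11.2 kcal/mol, that is -54.7 kcal/mol, where ωB97M-V/def2-TZVP gives -55.6 kcal/mol; the two values lie 0.9 kcal/mol apart, inside the margin.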